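`CO[C@@]1(C)C[C@:8]2(C)[N:1]=[N:2][C@H:6]1[N:7]=[N:5]2`

Let us look at what sits on the bridgehead carbons of this cage. C8 carries a methyl group and C6 carries a hydrogen. Next to C6 stands a ring carbon with a methoxy group and a methyl group, and next to C8 stands a methylene group. The step on the board is `CO[C@@]1(C)C[C@:8]2(C)[N:1]=[N:2][C@H:6]1[N:7]=[N:5]2>>CO[C@@]1(C)C[C:8](C)=[N:1][N:2]=[CH:6]1.[N:7]#[N:5]`. Three bridges run between C8 and C6: N1 double-bonded to N2, N7 double-bonded to N5, and the bridge of the methylene group and the methoxy-bearing carbon. Each bridgehead therefore holds two nitrogens, C8 with N1 and N5, C6 with N2 and N7.

Two bonds break: C8-N5 and N7-C6. The pair N7 and N5 leaves as `N#N`. What we keep is `CO[C@]1(C)[CH:6]=[N:2][N:1]=[C:8](C)C1`. Its ring has six members. Let us walk round that ring from C8: N1, N2, C6, the methoxy-bearing carbon, the methylene group, and back to C8. In that ring C8-N1 rises to a double bond, C6-N2 rises to a double bond, and N2-N1 drops to a single bond. C8 keeps its methyl group and C6 keeps its hydrogen.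

The step drawn here, read from left to right, is a retro-Diels-Alder loss of dinitrogen from the bicyclic adduct of an azine and an alkene.

We need a yardstick for these bonds: by bond order is meant the Wiberg bond order in the IAO basis, by charge the IAO charge.

We hold back the calculation for a moment and start with a blind forecast. The forecaster reasoned from the drawings alone. The forecaster argued that both bonds to the bridgeheads would break through a single transition state, so the path should run in one stage. The forecaster expected the two scissions to run at an uneven pace within that one event. The forecaster reasoned that the new nitrogen-nitrogen triple bond and the conjugation of the remaining ring would supply a great driving force. It thought that both bonds would need some stretching before the new conjugated system could give back any stabilization, so the transition state should be central. The forecaster reasoned that the conjugated product and the opening of the cage should bring the barrier down from that of a plain alkane-bridged case. On the sequence, the forecaster reasoned that the methyl group on C8 would help that bridgehead carry developing radical or positive character. The hydrogen on C6 would offer no such help, so N7-C6 should trail. It concluded that C8-N5 should lengthen ahead of N7-C6.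

Now we walk along the path from the reactant end. Unless something else is named, an energy here is an electronic energy at B3LYP-D3(BJ)/def2-SVP in the gas phase, and a barrier is counted from the minimum at the reactant end of the path. The atoms to watch are C8, C6 and the pair N5 and N7, with the two bonds that join them. 5% into the stretch of the path in which the bonds change, the electronic energy at B3LYP-D3(BJ)/def2-SVP in the gas phase stands at 2.6 kcal/mol above the minimum at the reactant end of the path; C8-N5 is 1.58 Å long (bond order 0.86), N7-C6 is 1.54 Å long (0.90).

Where does the transition state lie? The transition state comes at 29% of the stretch of the path in which the bonds change. The blind forecast that the transition state would be central holds: judged by how far the bond changes have come, the transition state is central.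

What do the two breaking bonds look like at that point? 29% into the stretch of the path in which the bonds change, the electronic energy at B3LYP-D3(BJ)/def2-SVP in the gas phase stands at 9.6 kcal/mol above the minimum at the reactant end of the path; C8-N5 is 1.84 Å long (bond order 0.53), N7-C6 is 1.78 Å long (0.59). C8-N5 and N7-C6 are about equally far along at the transition state.

How high is this saddle point? The calculation gives a barrier of 9.6 kcal/mol in electronic energy above the minimum at the reactant end of the path at B3LYP-D3(BJ)/def2-SVP in the gas phase. Beside it stands a barrier of 12.2 kcal/mol in electronic energy above the minimum at the reactant end of the path at ωB97M-V/def2-TZVP//B3LYP-D3(BJ)/def2-SVP in the gas phase. The blind forecast of 30.0 kcal/mol for the barrier in electronic energy above the minimum at the reactant end of the path at B3LYP-D3(BJ)/def2-SVP in the gas phase was 20.4 kcal/mol too high.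

Do the two bonds change together or one after the other? Each bond has its own mark on the stretch. C8-N5 reaches half of its change at 33% of the stretch of the path in which the bonds change, and N7-C6 reaches half of its change at 36% of that stretch. The blind forecast that C8-N5 would change before N7-C6 along the path stays open: the calculation does not settle it. As for the form of the whole path, the forecast that the path would run in one stage holds: along the path the bonds change in one stage.

Past the saddle point we put a finger on the same two carbon-nitrogen bonds again. 98% into the stretch of the path in which the bonds change, the electronic energy at B3LYP-D3(BJ)/def2-SVP in the gas phase stands at 18.4 kcal/mol below the minimum at the reactant end of the path; C8-N5 is 2.48 Å long (bond order 0.05), N7-C6 is 2.44 Å long (0.06). The point at 98% of that stretch is not the path's end: its energy stands 16.8 kcal/mol above the minimum at the product end of the path. The step comes with a reaction energy in electronic energy between the minima at the two ends of the path at B3LYP-D3(BJ)/def2-SVP in the gas phase that comes to -35.2 kcal/mol.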